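`CO[CH2:8][CH2:7][O:3][CH:1]=[O:5]`

H8-O5 forms, H8-C8 breaks and C7-O3 breaks in the reaction as drawn: `CO[CH2:8][CH2:7][O:3][CH:1]=[O:5]>>CO[CH:8]=[CH2:7].[O:3]=[CH:1][OH:5]`. The step drawn here, read from left to right, is an ester pyrolysis (syn elimination of an acid from a carboxylic or carbonic ester). The reactant, `CO[CH2:8][CH2:7][O:3][CH:1]=[O:5]`, is a formate ester: its singly bonded oxygen O3 is joined to the methylene carbon C7 of a methoxyethyl group, and its carbonyl oxygen is O5. The product side holds two molecules: methyl vinyl ether, `[CH2:7]=[CH:8]OC`, and formic acid, `[O:3]=[CH:1][OH:5]`. H8 is drawn on C8 in the reactant and on O5 in the acid. The loss of C7-O3 parts the methoxyethyl group from the formate group. C8-C7 rises to a double bond. O3-C1 rises to a double bond and C1-O5 drops to a single bond, so O5 ends as the hydroxyl oxygen of the acid and O3 as its carbonyl oxygen. At the transition state H8, C8, C7, O3, C1 and O5 form a ring of six atoms. C8 carries the methoxy group, and C1 carries a formyl hydrogen. The level is B3LYP-D3(BJ)/def2-SVP in the gas phase, for geometries and harmonic frequencies too; the class is one in which one molecule becomes two; the two reaction energies told here are taken between the separate, relaxed molecules of the two sides, as the product side's energy less the reactant side's; each species counts as an ideal gas at 1 atm, 298.15 K. This step's reaction energy is 14.6 kcal/mol in electronic energy and -0.2 kcal/mol in free energy: a correction of -14.8 kcal/mol. One molecule ends as two, so vibration has turned into free motion: the entropy term alone comes to -12.3 kcal/mol; the remaining -2.5 kcal/mol of the correction comes from zero-point energy and thermal enthalpy. For the 8,144 computed steps of whatever class in which one molecule becomes two, the largest with 24 non-hydrogen atoms, -15.1 kcal/mol is the median correction, and from -17.1 kcal/mol to -13.3 kcal/mol lie four in five; for a similar step of a class not counted here: take 15.1 kcal/mol off its electronic reaction energy; margin 2.0 kcal/mol. The margin is too narrow for some kinds of splitting, though, which take off about 18 kcal/mol. -14.9 kcal/mol is the median correction of 226 counted steps of this one class; four in five of them lie from -15.9 kcal/mol to -14.0 kcal/mol; the step told here stands inside that range. For a further step of the class: take 14.9 kcal/mol off its electronic reaction energy to obtain the one in free energy; margin 1.0 kcal/mol, as far as that range reaches from the median; the two margins come from how far the corrections scatter; the error of the level itself is in neither. Worked on this step, the rule by the count of molecules gives -0.5 kcal/mol; computed: -0.2 kcal/mol; 0.3 kcal/mol apart, inside the count's margin of 2.0 kcal/mol. The class's rule yields 14.6 kcal/mol less 14.9 kcal/mol, that is -0.3 kcal/mol, and leaves 0.1 kcal/mol to the computed -0.2 kcal/mol: inside the class's margin of 1.0 kcal/mol; here the class's rule comes nearer.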